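Drawn with its labels, the cyclopropyl alkene is `C1CC[C:6](C2CC2)=[CH:9]C1`: C6 carries the cyclopropyl group, and C9, its partner in the double bond, carries a hydrogen. The cyanomethyl alkene, `N#CC[C:6]1=[CH:9]CCCC1`, has the cyanomethyl group on C6 and differs in nothing else. Both take up nitrous oxide, `[N-:8]=[N+:2]=[O:4]`, as drawn here for the first: `[N-:8]=[N+:2]=[O:4].C1CC[C:6](C2CC2)=[CH:9]C1>>C1CC[C@:6]2(C3CC3)[O:4][N:2]=[N:8][C@@H:9]2C1`. O4-C6 and N8-C9 form, and a ring of five atoms closes. The group that varies sits on C6, an atom that gains a bond.

What should that group do to the barrier? The forecaster pictured nitrous oxide as an electron-hungry partner. It reasoned that C6 would carry a partial positive charge at the moment that matters. A cyclopropyl group was thought to donate toward that centre and to raise the filled orbital of the alkene. The forecaster expected the cyanomethyl group to pull electron density away mildly. The forecaster concluded that the cyclopropyl member would have the lower barrier, and it guessed a size for the gap.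

How do the barriers come out? What follows is electronic energy at ωB97M-V/def2-TZVP on geometries from B3LYP-D3(BJ)/def2-SVP in the gas phase, with each barrier counted from the separated molecules, wherever nothing else is named. The blind forecast that the cyclopropyl member would have the lower barrier holds: the barrier in electronic energy above the separated molecules at ωB97M-V/def2-TZVP//B3LYP-D3(BJ)/def2-SVP in the gas phase for the cyclopropyl member, 28.4 kcal/mol, is lower than that for the cyanomethyl member, 30.2 kcal/mol. For the size of the difference, the blind forecast of 2.5 kcal/mol for the gap by which the cyclopropyl member would lie below the other, both barriers taken in electronic energy above the separated molecules at ωB97M-V/def2-TZVP//B3LYP-D3(BJ)/def2-SVP in the gas phase, came out 0.7 kcal/mol too large, which counts as a hit. With the group on C6 exchanged, the barrier in electronic energy above the separated molecules at ωB97M-V/def2-TZVP//B3LYP-D3(BJ)/def2-SVP in the gas phase of the cyclopropyl member lies 1.8 kcal/mol below that of the cyanomethyl member.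

What do the reacting atoms look like at the saddle point? Bond orders are Wiberg bond orders in the IAO basis and charges are IAO charges, at B3LYP-D3(BJ)/def2-SVP. The atoms to ask about are C6, which bears the group, and O4, then C9 and N8. The two members are about the same in the share of its change in bond order that O4-C6 has made, the share of its change in bond order that N8-C9 has made, the charge on O4, the charge on N8, the charge on C6 and the charge on C9, all at the transition state. Setting the two new bonds of one member against each other, at the transition state of the cyclopropyl member, O4-C6 is less advanced than N8-C9. Along the path, the transition state is central in both members.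

Where does the step end? The products are the fused bicycles `C1CC[C@]2(C3CC3)ON=N[C@@H]2C1` and `N#CC[C@@]12CCCC[C@@H]1N=NO2`. The reaction energy in electronic energy between the separate, relaxed molecules of the two sides at ωB97M-V/def2-TZVP//B3LYP-D3(BJ)/def2-SVP in the gas phase for the cyanomethyl member, -13.2 kcal/mol, and that for the cyclopropyl member, -14.1 kcal/mol, are about the same.

Beside these energies stands a second pair of barriers, and the barrier in electronic energy above the separated molecules at B3LYP-D3(BJ)/def2-SVP in the gas phase for the cyanomethyl member, 24.7 kcal/mol, is higher than that for the cyclopropyl member, 22.8 kcal/mol.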